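Read off the drawn structure `FC(F)/[CH:1]=[CH:6]/[O:7][CH2:2][CH:4]=[CH2:9]`, an ether oxygen O7 links two pieces: a vinyl unit made of C6 and C1, and an allyl unit made of C2, C4 and C9. C1 carries a difluoromethyl group. C2 is a methylene group next to oxygen, and C9 is an unsubstituted methylene end. To reach `FC(F)[C@H:1]([CH2:9][CH:4]=[CH2:2])[CH:6]=[O:7]`, C1-C9 forms and O7-C2 breaks. C6-O7 rises to a double bond and C2-C4 rises to a double bond. C1-C6 drops to a single bond and C4-C9 drops to a single bond. The reacting atoms form a ring of six atoms at the transition state, and its shape is a chair.

The forecaster reasoned that the two fluorines pull electron density out of the vinyl ether double bond, so that C1 should be a poorer partner for C9. It reasoned that the breaking ether bond should feel nothing of the remote fluorines. The barrier was therefore expected to lie somewhat above that of the unsubstituted parent. For the reaction energy, the forecaster argued that the new carbonyl double bond should outweigh the carbon-carbon double bond it replaces, and that a carbon-carbon single bond should replace a weaker carbon-oxygen one. The forecaster thought that the difluoromethyl group would trouble the aldehyde only slightly, so it expected a strongly downhill step.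

Now to the height of the saddle point; energies are given in electronic energy at ωB97M-V/def2-TZVP//B3LYP-D3(BJ)/def2-SVP in the gas phase, unless something else is named, and a barrier is counted from the reactant at its lowest located minimum. The calculation finds a barrier of 33.0 kcal/mol in electronic energy above the reactant at its lowest located minimum at ωB97M-V/def2-TZVP//B3LYP-D3(BJ)/def2-SVP in the gas phase. On this height, the blind forecast of 32.0 kcal/mol for the barrier in electronic energy above the reactant at its lowest located minimum at ωB97M-V/def2-TZVP//B3LYP-D3(BJ)/def2-SVP in the gas phase lies 1.0 kcal/mol under the calculated value and counts as a hit. Across the whole step comes a -16.2 kcal/mol reaction energy in electronic energy between the separate, relaxed molecules of the two sides at ωB97M-V/def2-TZVP//B3LYP-D3(BJ)/def2-SVP in the gas phase. The blind forecast of -18.0 kcal/mol for the reaction energy in electronic energy between the separate, relaxed molecules of the two sides at ωB97M-V/def2-TZVP//B3LYP-D3(BJ)/def2-SVP in the gas phase lies 1.8 kcal/mol under the calculated value and counts as a hit.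

The same saddle point can be quoted in other kinds of energy. With the vibrations counted at their lowest level, going from electronic energy to electronic energy with zero-point energy at B3LYP-D3(BJ)/def2-SVP in the gas phase lowers the barrier, counted from the reactant at its lowest located minimum, by 1.3 kcal/mol. Going from electronic energy to enthalpy at B3LYP-D3(BJ)/def2-SVP in the gas phase lowers the barrier, counted from the reactant at its lowest located minimum, by 1.8 kcal/mol. The free energy then comes out as a barrier of 33.1 kcal/mol in free energy (harmonic, 1 atm) above the reactant at its lowest located minimum at ωB97M-V/def2-TZVP//B3LYP-D3(BJ)/def2-SVP in the gas phase. With the soft vibrations handled differently, the result is a barrier of 32.7 kcal/mol in free energy (low modes after Grimme, 1 atm) above the reactant at its lowest located minimum at ωB97M-V/def2-TZVP//B3LYP-D3(BJ)/def2-SVP in the gas phase. The standard state of a free energy for dissolved species is a fixed concentration of one mole per litre in place of a fixed gas pressure. Quoted that way, the molecule shows a barrier of 32.7 kcal/mol in free energy (low modes after Grimme, 1 M) above the reactant at its lowest located minimum at ωB97M-V/def2-TZVP//B3LYP-D3(BJ)/def2-SVP in the gas phase.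

The starting point of the count is the remaining choice. Following the path back from the saddle point ends in a minimum of its own, and from there the computed climb is a barrier of 30.8 kcal/mol in electronic energy above the minimum at the reactant end of the path at ωB97M-V/def2-TZVP//B3LYP-D3(BJ)/def2-SVP in the gas phase.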